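`Cc1cc(-c2cccc(Cl)c2)c[c:4]([N:1]=[N+:6]=[N-:9])[n:2]1`

The azide group sits on C4, the ring carbon bonded to the ring nitrogen N2, and the ring carbon on the other side of N2 carries a methyl group. The chlorophenyl group stands on the ring carbon opposite N2. The step as drawn is `Cc1cc(-c2cccc(Cl)c2)c[c:4]([N:1]=[N+:6]=[N-:9])[n:2]1>>Cc1cc(-c2cccc(Cl)c2)c[c:4]2[n:1][n:6][n:9][n:2]12`. The step drawn here, read from left to right, is an azide-tetrazole ring closure. Only one bond is drawn as new: N2-N9 forms, closing a ring through C4, N1, N6 and N9. No bond breaks as drawn. N2 is bonded to two ring atoms in the reactant and to three atoms in the product. The azide carries a formal positive charge on N6 and a formal negative charge on N9, and the product as drawn has neither.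

From the structures alone, the azide would first have to turn toward N2, and the forecaster reasoned that this small cost would be folded into the barrier. The forecaster reasoned that the lone pair of N2 would act as the nucleophilic end and N9 as the electrophilic end. The methyl group should push electron density onto N2 and lower the barrier slightly. The forecaster judged that the remote chlorophenyl group would have little influence on the transition state. It reasoned that the product would gain a fused ring at the cost of some delocalization in the azide. The forecaster expected the transition state to come fairly early, with the new nitrogen-nitrogen bond still long. It reasoned that the N2-N9 separation would lie beyond a formed single bond and inside van der Waals contact. The forecaster expected closures of this kind to be reachable at moderate temperature.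

What does the saddle point look like? The optimised structure has an N2-N9 distance of 2.00 Å at the transition state, and the closed ring has an N2-N9 distance of 1.35 Å at the product end of the path. The blind forecast of 2.00 Å for N2-N9 at the transition state was exactly right, which counts as a hit.

The next question concerns the bonding along the chain. By bond order is meant the Wiberg bond order in the IAO basis, by charge the IAO charge, at B3LYP-D3(BJ)/def2-SVP. The saddle point carries an N2-N9 bond order of 0.43 at the transition state, beside a C4-N1 bond order of 1.17 and an N6-N9 bond order of 2.10. N2-N9 has covered 36% of the way to its product bond order, and this is an early transition state. Along the path the bonds change in one stage.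

How high is the climb to this point? Unless something else is named, an energy here is a free energy (low modes after Grimme, 1 atm) at ωB97M-V/def2-TZVP on geometries from B3LYP-D3(BJ)/def2-SVP in the gas phase and a barrier is counted from the reactant at its lowest located minimum. The calculation gives a barrier of 19.9 kcal/mol above the reactant at its lowest located minimum, in free energy (low modes after Grimme, 1 atm) at ωB97M-V/def2-TZVP//B3LYP-D3(BJ)/def2-SVP in the gas phase. The blind forecast of 20.5 kcal/mol for the barrier in free energy (low modes after Grimme, 1 atm) above the reactant at its lowest located minimum at ωB97M-V/def2-TZVP//B3LYP-D3(BJ)/def2-SVP in the gas phase was 0.6 kcal/mol too high, which counts as a hit. The path ends at the closed ring, with a reaction energy of -3.3 kcal/mol between the reactant and the product, each at its lowest located minimum, in free energy (low modes after Grimme, 1 atm) at ωB97M-V/def2-TZVP//B3LYP-D3(BJ)/def2-SVP in the gas phase.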